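Which bonds have to be made and broken in `C[Si:3](C)(C)[N:8]1CC[C@@H](C(F)F)[C:7]1=[O:5]>>C[Si:3](C)(C)[O:5][C:7]1=[N:8]CC[C@H]1C(F)F`? Compare the labels on the two sides, and you find that Si3-O5 is new while Si3-N8 is gone. The step drawn here, read from left to right, is a 1,3-shift of a silyl group from nitrogen to oxygen. What is the molecule on the left? It is a five-membered lactam. Its ring nitrogen bears the silyl group, and its carbonyl oxygen bears none. And on the right? You are looking at a five-membered cyclic imidate. Its ring holds a carbon-nitrogen double bond, and the silyl group stands on an oxygen outside the ring. Which other bonds differ between the two drawings? N8-C7, single on the left, rises to a double bond, and C7-O5, double on the left, drops to a single bond. What sits at the reacting atoms? Si3 carries three methyl groups. N8 is bonded to a ring methylene group. C7 is bonded to a ring carbon that bears one hydrogen and the difluoromethyl group. On the right, O5 has Si3 and C7 as its two partners. The comparison is of electronic energies in the gas phase; reaction energies are differences between the reactant and the product, each at its lowest located minimum; both levels are run on one set of geometries, from B3LYP-D3(BJ)/def2-SVP. The reaction energy of this step is 4.0 kcal/mol at M06-2X/def2-TZVP, 4.5 kcal/mol at ωB97M-V/def2-TZVP; the shift is +0.5 kcal/mol. Over 198 counted steps of this class, the same change of level shifts the reaction energy by +0.9 kcal/mol in the median, by +0.5 kcal/mol to +1.4 kcal/mol in eight of ten; this step, one of those counted, lies at the lower end of that span. On a further step of the class, add 0.9 kcal/mol to the value at M06-2X/def2-TZVP, and the result estimates that step's reaction energy at ωB97M-V/def2-TZVP, usually to within 0.5 kcal/mol (how far that span reaches from its median); such a margin covers the move from one level to the other and says nothing of the error left at the second. This step by the rule: 4.0 kcal/mol plus 0.9 kcal/mol comes to 4.9 kcal/mol; at ωB97M-V/def2-TZVP the calculation gives 4.5 kcal/mol, a gap of 0.4 kcal/mol, inside the margin.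

How often such an estimate holds was counted on some computed cases of the class; for further cases it may hold less often.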